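`CC[C:4]#[N+:7][N-:5]C.CC(C)(C)[C:1]#[CH:2]>>CC[c:4]1[n:7][n:5](C)[c:1](C(C)(C)C)[cH:2]1`

`CC[C:4]#[N+:7][N-:5]C.C[Si](C)(C)[C:1]#[CH:2]>>CC[c:4]1[n:7][n:5](C)[c:1]([Si](C)(C)C)[cH:2]1`

One class holds both reactions shown: taken from left to right as drawn, either one is a 1,3-dipolar cycloaddition of a nitrile imine to an alkyne.

One group is swapped between the two drawings and nothing else: the tert-butyl member has a tert-butyl group where the trimethylsilyl member has a trimethylsilyl group. On the left-hand side of both stands the same nitrile imine: an ethyl group on C4, C4 triple-bonded to N7, N7 bonded to N5, N5 carrying a methyl group, with a positive formal charge on N7 and a negative one on N5. Its partner is a terminal alkyne, C1 triple-bonded to C2, with a hydrogen on C2. On the right-hand side stands one molecule, a five-membered ring running C4, N7, N5, C1, C2, with both formal charges gone. The right-hand side has two bonds that the left-hand side lacks: C4-C2 and N5-C1, both new. No two bonded atoms come apart, though C4-N7 and C2-C1 are triple bonds on the left alone. The changed group sits directly on C1, on the alkyne and in the ring alike: by its central carbon in the tert-butyl member, by silicon in the trimethylsilyl member. C1 is an atom whose bonds change, and in the ring it stands next to N5 and C2.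

Reactants and products keep the structures optimised at B3LYP-D3(BJ)/def2-SVP, at whichever level their energy is computed; a reaction energy is, for both members, the difference between the separate, relaxed molecules of the two sides, left-hand side subtracted from right-hand side; gas phase and electronic energy are common to the four reaction energies; reaction energies are ranked with their signs, the more negative being the lower, and not ranked at 1.0 kcal/mol or less apart.

The tert-butyl member has a reaction energy of -106.4 kcal/mol at M06-2X/def2-TZVP, the trimethylsilyl member one of -103.2 kcal/mol: a difference of 3.2 kcal/mol, and the tert-butyl member lies lower.

Taken at ωB97M-V/def2-TZVP, the reaction energy is -110.3 kcal/mol in the tert-butyl member's case and -106.7 kcal/mol in the trimethylsilyl member's: the tert-butyl member is lower in reaction energy by 3.6 kcal/mol.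

The trimethylsilyl member's reaction energy less the tert-butyl member's equals the energy of an exchange on paper, in which the trimethylsilyl member's reaction runs forwards and the tert-butyl member's backwards.

Putting ωB97M-V/def2-TZVP in place of M06-2X/def2-TZVP shifts the tert-butyl member's reaction energy by -3.9 kcal/mol and the trimethylsilyl member's by -3.5 kcal/mol; the difference reads +3.2 kcal/mol at M06-2X/def2-TZVP and +3.6 kcal/mol at ωB97M-V/def2-TZVP and so changes by 0.4 kcal/mol.

From 199 reactions of this class 190 pairs were formed and counted: signs aside, the median is 4.2 kcal/mol for a reaction energy's shift and 0.3 kcal/mol for a difference's change, and 0.6 kcal/mol bounds the change in eight pairs out of ten; a lower member is named at M06-2X/def2-TZVP in 137 pairs; at ωB97M-V/def2-TZVP that member stays lower in 130, gives way in none, and the call is too close in 7; this pair is one of the pairs counted for the class.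

In the case of one more pair from this class, the difference at M06-2X/def2-TZVP is kept as the estimate at ωB97M-V/def2-TZVP, with 0.6 kcal/mol either way covering eight cases out of ten; of the 137 ranked pairs the ranking survives in 130; a difference changes by 0.3 kcal/mol in the median, a reaction energy on its own shifts by 4.2 kcal/mol: at least twice as much; the counts compare one setting with the other and give no verdict on either level.

Carried over unchanged, this pair's difference would be off by 0.4 kcal/mol, within the 0.6 kcal/mol allowed; the ranking is the same both times: the tert-butyl member lies lower at M06-2X/def2-TZVP and at ωB97M-V/def2-TZVP.

How often such an estimate holds was counted on some computed cases of the class; for further cases it may hold less often.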